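`[H]/[N:4]=[CH:3]/C1[CH:8]([OH:1])[CH:7]1C`

Bond bookkeeping to start: C3-C7 forms and N4-H1 forms, while C7-C8 breaks and O1-H1 breaks. Along with that, C8-O1 rises to a double bond and C3-N4 drops to a single bond. The whole step is `[H]/[N:4]=[CH:3]/C1[CH:8]([OH:1])[CH:7]1C>>C[CH:7]1C([CH:8]=[O:1])[CH:3]1[NH2:4]`.

Reading the reactant `[H]/[N:4]=[CH:3]/C1[CH:8]([OH:1])[CH:7]1C`: a three-membered carbon ring carries a hydroxyl group on C8, a methyl group on C7, and an imine side chain on the unlabelled ring carbon. C3 is the imine carbon and N4 its nitrogen. In the product `C[CH:7]1C([CH:8]=[O:1])[CH:3]1[NH2:4]` there is again a three-membered carbon ring, but now it is built from C7, C3 and that same unlabelled carbon. C8 has left the ring and become an aldehyde carbon, and N4 is an amine nitrogen holding the former H1. So one cyclopropane is traded for another, and the hydroxyl hydrogen moves from O1 to N4 in the same step. At the saddle point the reacting atoms O1, H1, N4, C3, C7 and C8 form a ring of six atoms.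

Questions for myself. How high is the barrier for a step that changes six bonds? How much does that number move when only the level changes and the structures stay put? What does the dispersion term do to it?

Convention before any energy: barriers are counted from the minimum at the reactant end of the path; unless something else is named they are given in electronic energy, in the gas phase, at B3LYP-D3(BJ)/def2-SVP.

For the climb out of the reactant minimum, with the saddle point and the minima on both sides kept as optimised at B3LYP-D3(BJ)/def2-SVP, the barrier in electronic energy above the minimum at the reactant end of the path in the gas phase comes to 39.5 kcal/mol at B3LYP-D3(BJ)/def2-SVP, 40.0 kcal/mol at B3LYP/def2-SVP and 45.1 kcal/mol at M06-2X/def2-TZVP.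

Now the dispersion term: at B3LYP-D3(BJ)/def2-SVP, in electronic energy, the D3(BJ) dispersion term moves the barrier, counted from the minimum at the reactant end of the path, by 0.5 kcal/mol, which counts as about the same.

Next the change of both functional and basis set, where the calculation finds that going from B3LYP-D3(BJ)/def2-SVP to M06-2X/def2-TZVP//B3LYP-D3(BJ)/def2-SVP, in electronic energy in the gas phase, raises the barrier, counted from the minimum at the reactant end of the path, by 5.6 kcal/mol.

What about the two ends of the path? At the geometry's own level the calculation gives a reaction energy of -4.3 kcal/mol in electronic energy between the minima at the two ends of the path at B3LYP-D3(BJ)/def2-SVP in the gas phase.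

For the next level in line the calculation gives a reaction energy of -4.3 kcal/mol in electronic energy between the minima at the two ends of the path at B3LYP/def2-SVP//B3LYP-D3(BJ)/def2-SVP in the gas phase.

For the remaining level the calculation gives a reaction energy of -4.0 kcal/mol in electronic energy between the minima at the two ends of the path at M06-2X/def2-TZVP//B3LYP-D3(BJ)/def2-SVP in the gas phase.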